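`C[c:4]1[n:10][n:3][cH:8][n:11][n:1]1.C/[CH:5]=[CH:9]/C>>C[C@@:4]12[N:10]=[N:3][C@@H:8]([N:11]=[N:1]1)[C@@H:9](C)[C@@H:5]2C`

`C[c:4]1[n:10][n:3][cH:8][n:11][n:1]1.CC(C)/[CH:5]=[CH:9]/C>>CC(C)[C@@H:5]1[C@@:4]2(C)[N:10]=[N:3][C@H:8]([N:11]=[N:1]2)[C@H:9]1C`

Each of the two reactions drawn here, read from left to right, is a Diels-Alder reaction of an azine with an alkene or allene.

The methyl member and the isopropyl member differ in one group: the group on C5, a methyl group in the former and an isopropyl group in the latter. C5 is an atom that gains a bond, and the changed group stands directly on it. The azine in both members is a tetrazine, a six-membered ring of four nitrogen atoms and two carbon atoms, running C4, N10, N3, C8, N11, N1. C4 carries a methyl group and C8 a hydrogen. The alkene in each member is drawn trans, with its double bond between C5 and C9, and C9 carries a methyl group in both. Two bonds form, C4-C5 and C8-C9, joining the two alkene carbons to the two ring carbons across the ring. C5-C9 drops to a single bond. In the ring, each of N1-N11 and N10-N3 rises to a double bond, and each of C4-N1, C4-N10, N3-C8 and N11-C8 drops to a single bond; the drawing breaks none of these ring bonds. Each product is a bicycle with C4 and C8 as bridgeheads, linked by three bridges: N10 and N3, N1 and N11, C5 and C9. C4 keeps its methyl group and C8 its hydrogen.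

Either member's barrier starts from the separated molecules; both levels use one set of geometries, optimised at B3LYP-D3(BJ)/def2-SVP; every barrier below is an electronic energy in the gas phase; at 1.0 kcal/mol or less a gap counts as too close to call.

At M06-2X/def2-TZVP, the methyl member has a barrier of 13.9 kcal/mol and the isopropyl member one of 15.0 kcal/mol, a gap of 1.1 kcal/mol with the methyl member as the lower.

The methyl member's barrier stands at 14.5 kcal/mol and the isopropyl member's at 15.3 kcal/mol at ωB97M-V/def2-TZVP: 0.8 kcal/mol apart, and so too close to call.

The change from M06-2X/def2-TZVP to ωB97M-V/def2-TZVP moves the methyl member's barrier by +0.6 kcal/mol and the isopropyl member's by +0.3 kcal/mol; the isopropyl member's barrier less the methyl member's makes a gap of +1.1 kcal/mol before the change and of +0.8 kcal/mol after, a move of 0.3 kcal/mol.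

Among 319 counted pairs that 277 reactions of the class form, a gap moves by 0.2 kcal/mol in the median where a barrier moves by 0.4 kcal/mol (sizes alone), and by 0.5 kcal/mol or less in eight pairs of ten; 208 of the pairs have a gap that is called at M06-2X/def2-TZVP: at ωB97M-V/def2-TZVP the order is kept in 192 of these, turned round in none and too close to call in 16; this pair is among those counted.

With a further pair of the class in view, the estimate of the gap at ωB97M-V/def2-TZVP is the gap at M06-2X/def2-TZVP, to within 0.5 kcal/mol in eight cases of ten; a single barrier is another matter: its median move, 0.4 kcal/mol, is at least twice the gap's, 0.2 kcal/mol; what is counted is what the change of level does to a pair's gap, not the error of either level.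

For this pair the gap's move is 0.3 kcal/mol: within the 0.5 kcal/mol that covers eight cases of ten; the methyl member has the lower barrier at M06-2X/def2-TZVP; at ωB97M-V/def2-TZVP the two are too close to call.

How often such an estimate holds was counted on some computed cases of the class; for further cases it may hold less often.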